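Methyl groups sit on two of the three nitrogens, a trifluoroacetyl group sits on the third, and a pyridine ring stands on one alkyne carbon in the reaction as drawn, `C/[N:2]=[N+:8](\C)[N-:4]C(=O)C(F)(F)F.c1ccc([C:3]#[CH:5])nc1>>C[N:2]1[N:8](C)[N:4](C(=O)C(F)(F)F)[CH:5]=[C:3]1c1ccccn1`. The step drawn here, read from left to right, is a 1,3-dipolar cycloaddition of an azimine to an alkyne.

The azimine, `C/[N:2]=[N+:8](\C)[N-:4]C(=O)C(F)(F)F`, is an open chain of three nitrogens. N2, at one end, bears a methyl group and is joined by a double bond to the central nitrogen N8, which bears the second methyl group and the formal positive charge. N8 is joined by a single bond to N4 at the other end. N4 bears the formal negative charge and is bonded to the carbonyl carbon of the trifluoroacetyl group, and that carbon also carries the carbonyl oxygen and the trifluoromethyl group.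

The alkyne, `[CH:5]#[C:3]c1ccccn1`, has its triple bond between C3 and C5. C3 is bonded to the pyridine ring at the ring carbon next to the ring nitrogen, and the terminal carbon C5 bears one hydrogen. The ends of the nitrogen chain pair with the ends of the triple bond: N2 with C3, N4 with C5. Two bonds form in this step, N2-C3 and N4-C5. N2-N8 drops to a single bond, and C3-C5 becomes a double bond. At the saddle point the reacting atoms form a ring of five atoms.

The product, `C[N:2]1[C:3](c2ccccn2)=[CH:5][N:4](C(=O)C(F)(F)F)[N:8]1C`, holds a new five-membered ring of three nitrogens and two carbons, drawn with no formal charges. In it N2 bears its methyl group and the new bond to C3, and N4 bears its trifluoroacetyl group and the new bond to C5.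

Electronic energies in the gas phase, barriers from the separated molecules; both levels on geometries from B3LYP-D3(BJ)/def2-SVP. 10.6 kcal/mol at M06-2X/def2-TZVP, 8.9 kcal/mol at ωB97M-V/def2-TZVP: this step's barrier moves by -1.7 kcal/mol between the two. The 255 steps of its class computed alike show -0.9 kcal/mol in the median for that change, eight of ten between -1.7 kcal/mol and -0.2 kcal/mol: this step lies at the lower edge of that span. In eight of ten or more of these steps the class's median, added to the barrier at M06-2X/def2-TZVP, gave the barrier at ωB97M-V/def2-TZVP to within 0.8 kcal/mol: on a next step of the class computed alike allow for that much. Held against this step: the sum, 9.7 kcal/mol, lies 0.8 kcal/mol from the barrier at ωB97M-V/def2-TZVP, 8.9 kcal/mol: inside the allowance.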